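What sits on the reacting atoms? The reaction as drawn is `C[C@:4]1(c2cccnc2)[CH2:2][O:7][C:3]1=O>>C[C:4](c1cccnc1)=[C:3]=O.[CH2:2]=[O:7]`. C4 carries a methyl group and a pyridyl ring and is bonded to C2 and C3 in a four-membered ring. C2 is a methylene carbon joined to the ring oxygen O7, and C3 bears the carbonyl oxygen and is joined to O7 as well. The step drawn here, read from left to right, is a [2+2] cycloreversion of a beta-lactone to a ketene and a carbonyl compound. Which bonds must change? C4-C2 and O7-C3 break, C4-C3 rises to a double bond, and C2-O7 rises to a double bond.

What could be foreseen from these structures alone? The forecaster reasoned that the methyl group and the conjugated pyridyl ring on C4 would stabilise the forming ketene. The forecaster judged the loss of two strong sigma bonds and of the ester stabilisation to be costly. It argued that the step should be thermally demanding, and that those groups should still ease the barrier. The forecaster reasoned that the opening of the ring and the two new pi bonds would not repay those losses. The ketene and the carbonyl compound should therefore lie clearly above the lactone.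

Every energy needs its convention, so that comes first. What follows is electronic energy at ωB97M-V/def2-TZVP on geometries from B3LYP-D3(BJ)/def2-SVP in the gas phase wherever nothing else is named, with each barrier counted from the reactant at its lowest located minimum. How high is the saddle point, then? The calculation finds a barrier in electronic energy above the reactant at its lowest located minimum at ωB97M-V/def2-TZVP//B3LYP-D3(BJ)/def2-SVP in the gas phase that comes to 63.5 kcal/mol. The blind forecast of 47.0 kcal/mol for the barrier in electronic energy above the reactant at its lowest located minimum at ωB97M-V/def2-TZVP//B3LYP-D3(BJ)/def2-SVP in the gas phase was 16.5 kcal/mol too low.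

Does that number hang on its starting point? The path has a minimum of its own at the reactant end, and a sceptic checks it. That minimum yields a barrier in electronic energy above the minimum at the reactant end of the path at ωB97M-V/def2-TZVP//B3LYP-D3(BJ)/def2-SVP in the gas phase that comes to 63.5 kcal/mol.

Does the height depend on the level of theory? The way to ask is to keep the geometries and change the level. With the saddle point and the minima on both sides kept as optimised at B3LYP-D3(BJ)/def2-SVP, the barrier in electronic energy above the reactant at its lowest located minimum in the gas phase comes to 57.6 kcal/mol at B3LYP-D3(BJ)/def2-SVP, 58.1 kcal/mol at B3LYP/6-31G(d), 57.2 kcal/mol at B3LYP-D3(BJ)/6-31G(d), 64.8 kcal/mol at M06-2X/6-31G(d) and 63.5 kcal/mol at ωB97M-V/def2-TZVP. How far does each level stand from the one that made the geometries? Set against B3LYP-D3(BJ)/def2-SVP, B3LYP/6-31G(d)//B3LYP-D3(BJ)/def2-SVP moves the barrier, counted from the reactant at its lowest located minimum, by 0.5 kcal/mol, which counts as about the same, both in electronic energy in the gas phase. Next, set against B3LYP-D3(BJ)/def2-SVP, B3LYP-D3(BJ)/6-31G(d)//B3LYP-D3(BJ)/def2-SVP moves the barrier, counted from the reactant at its lowest located minimum, by 0.4 kcal/mol, which counts as about the same, both in electronic energy in the gas phase. For the third of these, set against B3LYP-D3(BJ)/def2-SVP, M06-2X/6-31G(d)//B3LYP-D3(BJ)/def2-SVP raises the barrier, counted from the reactant at its lowest located minimum, by 7.2 kcal/mol, both in electronic energy in the gas phase.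

Where does the step lead? Between the ends of the path lies a reaction energy of 33.4 kcal/mol in electronic energy between the minima at the two ends of the path at ωB97M-V/def2-TZVP//B3LYP-D3(BJ)/def2-SVP in the gas phase. Beside it stands a reaction energy of 29.6 kcal/mol in electronic energy between the minima at the two ends of the path at B3LYP-D3(BJ)/def2-SVP in the gas phase. One question remains: what do the two products come to once they have parted? The answer is a reaction energy of 37.5 kcal/mol in electronic energy between the separate, relaxed molecules of the two sides at ωB97M-V/def2-TZVP//B3LYP-D3(BJ)/def2-SVP in the gas phase. The blind forecast of 27.0 kcal/mol for the reaction energy in electronic energy between the separate, relaxed molecules of the two sides at ωB97M-V/def2-TZVP//B3LYP-D3(BJ)/def2-SVP in the gas phase was 10.5 kcal/mol too low.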